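A: In `C[C@H]1[C@H:7]2[N:8]=[N:5][C@:6](C)([N:9]=[N:1]2)[C@@H]1S(C)(=O)=O`, C6 carries a methyl group and C7 a hydrogen. These two bridgehead carbons are linked by the azo bridge N1-N9, by the azo bridge N5-N8 and by two saturated carbons. The saturated carbon next to C6 bears the methylsulfonyl group, and the one next to C7 bears a methyl group.

B: Which bonds must change?

A: C6-N5 and N8-C7 break, and N5-N8 rises to a triple bond as dinitrogen leaves. C6-N9 and C7-N1 rise to double bonds, and N1-N9 drops to a single bond. The organic product keeps a six-membered ring.

B: What would one expect from those structures alone?

A: The forecaster reasoned that dinitrogen would be the most stable small molecule to release. It reasoned that two strong new pi bonds and the nitrogen triple bond would repay the two bonds lost, so the step should be strongly exothermic. The forecaster pictured an early transition state with both carbon-nitrogen bonds stretching in concert. It expected conjugation in the developing ring to ease the climb, so the barrier should be low.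

B: Then we need the convention for the numbers.

A: For the whole text, the level is ωB97M-V/def2-TZVP//B3LYP-D3(BJ)/def2-SVP in the gas phase and the energies are given in electronic energy, unless something else is named; a barrier is counted from the reactant at its lowest located minimum.

B: How high is the climb?

A: The step has a barrier in electronic energy above the reactant at its lowest located minimum at ωB97M-V/def2-TZVP//B3LYP-D3(BJ)/def2-SVP in the gas phase that comes to 11.5 kcal/mol. The blind forecast of 7.0 kcal/mol for the barrier in electronic energy above the reactant at its lowest located minimum at ωB97M-V/def2-TZVP//B3LYP-D3(BJ)/def2-SVP in the gas phase was 4.5 kcal/mol too low.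

B: And the two sides of the reaction?

A: The calculation finds a -37.5 kcal/mol reaction energy in electronic energy between the separate, relaxed molecules of the two sides at ωB97M-V/def2-TZVP//B3LYP-D3(BJ)/def2-SVP in the gas phase. The blind forecast of -50.0 kcal/mol for the reaction energy in electronic energy between the separate, relaxed molecules of the two sides at ωB97M-V/def2-TZVP//B3LYP-D3(BJ)/def2-SVP in the gas phase was 12.5 kcal/mol too low.

B: What happens to the barrier once vibrations enter?

A: With vibrational zero-point terms, the calculation arrives at a barrier in electronic energy with zero-point energy above the reactant at its lowest located minimum at ωB97M-V/def2-TZVP//B3LYP-D3(BJ)/def2-SVP in the gas phase that comes to 9.7 kcal/mol.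

B: Enthalpy next?

A: For that step, going from electronic energy to enthalpy at B3LYP-D3(BJ)/def2-SVP in the gas phase lowers the barrier, counted from the reactant at its lowest located minimum, by 1.6 kcal/mol.

B: And free energy?

A: Going from electronic energy to free energy (harmonic, 1 atm) at B3LYP-D3(BJ)/def2-SVP in the gas phase lowers the barrier, counted from the reactant at its lowest located minimum, by 2.3 kcal/mol. The saddle point then shows a barrier in free energy (harmonic, 1 atm) above the reactant at its lowest located minimum at ωB97M-V/def2-TZVP//B3LYP-D3(BJ)/def2-SVP in the gas phase that comes to 9.3 kcal/mol.

B: How are the soft vibrations handled?

A: The treatment after Grimme gives each vibration an entropy between that of a harmonic oscillator and that of a free rotor, the softer the vibration the closer to the rotor, while zero-point energy and enthalpy stay harmonic. This route gives a barrier in free energy (low modes after Grimme, 1 atm) above the reactant at its lowest located minimum at ωB97M-V/def2-TZVP//B3LYP-D3(BJ)/def2-SVP in the gas phase that comes to 9.4 kcal/mol.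

B: What about the standard state?

A: Moving to the molar state, the harmonic route gives a barrier in free energy (harmonic, 1 M) above the reactant at its lowest located minimum at ωB97M-V/def2-TZVP//B3LYP-D3(BJ)/def2-SVP in the gas phase that comes to 9.3 kcal/mol. The route after Grimme gives a barrier in free energy (low modes after Grimme, 1 M) above the reactant at its lowest located minimum at ωB97M-V/def2-TZVP//B3LYP-D3(BJ)/def2-SVP in the gas phase that comes to 9.4 kcal/mol.

B: And if the count starts at the minimum at the reactant end of the path?

A: Then the climb shows a barrier in electronic energy above the minimum at the reactant end of the path at ωB97M-V/def2-TZVP//B3LYP-D3(BJ)/def2-SVP in the gas phase that comes to 11.5 kcal/mol.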